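Notes to self on the step `OC[C@H:2]([C:5]#[CH:6])[O:8][CH:4]=[CH2:1]>>OC[CH:2]=[C:5]=[CH:6][CH2:1][CH:4]=[O:8]`. Start with what sits where. C2 carries the hydroxymethyl group, the ethynyl group through C5, and the ether oxygen O8. O8 is joined to the vinyl group, C4 and then the terminal methylene C1. C6 is the terminal alkyne carbon and bears only a hydrogen. In the product `[O:8]=[CH:4][CH2:1][CH:6]=[C:5]=[CH:2]CO` the ether link is gone: C1-C6 forms, O8-C2 breaks. C4-O8 rises to a double bond, the aldehyde. C2-C5 rises to a double bond, and with C5-C6, which drops from a triple to a double bond, it makes up the allene. C1-C4 drops to a single bond. The reacting atoms C1, C4, O8, C2, C5 and C6 form a ring of six atoms at the transition state.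

The forecaster reasoned that this is a single sigmatropic shift with no intermediate. It thought that the hydroxymethyl group on C2 would help the breaking carbon a little, and that a contact of the hydroxyl hydrogen with O8 would steady the reactant and cancel part of that help. The forecaster argued that the alkyne should cost extra because the linear unit would have to bend toward C1. For the reaction energy, the forecaster expected the new carbonyl to pull the step toward product. It reasoned that the allene and the lost hydroxyl contact would trim that gain.

Convention before any energy: what follows is electronic energy at ωB97M-V/def2-TZVP on geometries from B3LYP-D3(BJ)/def2-SVP in the gas phase wherever nothing else is named, with each barrier counted from the reactant at its lowest located minimum. For this saddle point the calculation gives a barrier in electronic energy above the reactant at its lowest located minimum at ωB97M-V/def2-TZVP//B3LYP-D3(BJ)/def2-SVP in the gas phase that comes to 31.6 kcal/mol. On the height of the barrier, the blind forecast of 31.0 kcal/mol for the barrier in electronic energy above the reactant at its lowest located minimum at ωB97M-V/def2-TZVP//B3LYP-D3(BJ)/def2-SVP in the gas phase came out 0.6 kcal/mol too low, which counts as a hit. Across the whole step one finds a -19.7 kcal/mol reaction energy in electronic energy between the separate, relaxed molecules of the two sides at ωB97M-V/def2-TZVP//B3LYP-D3(BJ)/def2-SVP in the gas phase. The blind forecast of -12.0 kcal/mol for the reaction energy in electronic energy between the separate, relaxed molecules of the two sides at ωB97M-V/def2-TZVP//B3LYP-D3(BJ)/def2-SVP in the gas phase came out 7.7 kcal/mol too high.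

Now the starting point of the count. Taking the other zero, the same saddle point has a barrier in electronic energy above the minimum at the reactant end of the path at ωB97M-V/def2-TZVP//B3LYP-D3(BJ)/def2-SVP in the gas phase that comes to 29.6 kcal/mol.

Next the level of theory, geometries unchanged: the barrier in electronic energy above the reactant at its lowest located minimum in the gas phase, always with the saddle point and the minima on both sides as optimised at B3LYP-D3(BJ)/def2-SVP, comes to 25.8 kcal/mol at B3LYP-D3(BJ)/def2-SVP, 25.1 kcal/mol at B3LYP-D3(BJ)/def2-TZVP, 31.2 kcal/mol at ωB97X-D/6-311+G(d,p) and 31.6 kcal/mol at ωB97M-V/def2-TZVP. Against the geometry's own level, in electronic energy in the gas phase, the change from B3LYP-D3(BJ)/def2-SVP to B3LYP-D3(BJ)/def2-TZVP//B3LYP-D3(BJ)/def2-SVP moves the barrier, counted from the reactant at its lowest located minimum, by 0.7 kcal/mol, which counts as about the same. For the other functional, in electronic energy in the gas phase, the change from B3LYP-D3(BJ)/def2-SVP to ωB97X-D/6-311+G(d,p)//B3LYP-D3(BJ)/def2-SVP raises the barrier, counted from the reactant at its lowest located minimum, by 5.5 kcal/mol.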